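`CS/[CH:8]=[CH:4]/[CH:7]=[CH2:9].c1coc([CH:5]=[O:1])n1`

I start with what is drawn. A methylthio group sits on C8, one end of the diene, and C9 at the other end is a plain methylene carbon. C4 and C7 are the two inner carbons. The aldehyde carbon C5 bears an oxazole ring, and O1 is its carbonyl oxygen. I write the whole step down: `CS/[CH:8]=[CH:4]/[CH:7]=[CH2:9].c1coc([CH:5]=[O:1])n1>>CS[C@@H:8]1[CH:4]=[CH:7][CH2:9][C@@H:5](c2ncco2)[O:1]1`. Two bonds form, C9-C5 and C8-O1, and a six-membered ring closes. C5-O1 drops to a single bond. C9-C7 drops to a single bond. C4-C8 drops to a single bond. C7-C4 rises to a double bond.

The step drawn here, read from left to right, is a hetero-Diels-Alder reaction of a diene with a heterodienophile.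

Now I ask how high the climb should be. The forecaster reasoned that the sulfur lone pair would raise the occupied orbital of the diene. It reasoned that the oxazolyl ring would lower the unoccupied orbital of the carbonyl. It expected a barrier below that of an unactivated carbonyl partner and above that of a catalysed process. The reaction energy comes next. The forecaster reasoned that two pi bonds would give way to two sigma bonds. It expected a downhill step. It thought the strong carbonyl pi bond and the lost conjugation of both partners would hold back the energy released.

Time for a number. Unless something else is named, barriers are counted from the separated molecules and given in electronic energy, in the gas phase, at ωB97M-V/def2-TZVP//B3LYP-D3(BJ)/def2-SVP. The calculation gives a barrier of 18.0 kcal/mol above the separated molecules, in electronic energy at ωB97M-V/def2-TZVP//B3LYP-D3(BJ)/def2-SVP in the gas phase. The blind forecast of 23.0 kcal/mol for the barrier in electronic energy above the separated molecules at ωB97M-V/def2-TZVP//B3LYP-D3(BJ)/def2-SVP in the gas phase lies 5.0 kcal/mol over the calculated value.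

I check the starting point. The two partners also form a complex, and I can count from there. That count gives a barrier of 19.9 kcal/mol above the complex of the two partners, in electronic energy at ωB97M-V/def2-TZVP//B3LYP-D3(BJ)/def2-SVP in the gas phase.

Now I hold the geometries still and change the method. Keeping the structures of the saddle point and of the minima on both sides as B3LYP-D3(BJ)/def2-SVP gave them, the barrier in electronic energy above the separated molecules in the gas phase is 13.3 kcal/mol at B3LYP-D3(BJ)/def2-SVP, 22.1 kcal/mol at B3LYP/6-31G(d), 18.7 kcal/mol at M06-2X/def2-TZVP, 20.4 kcal/mol at ωB97X-D/def2-TZVP and 18.0 kcal/mol at ωB97M-V/def2-TZVP. I take the shifts one by one. Set against B3LYP-D3(BJ)/def2-SVP, B3LYP/6-31G(d)//B3LYP-D3(BJ)/def2-SVP raises the barrier, counted from the separated molecules, by 8.8 kcal/mol; both barriers are in electronic energy in the gas phase. Next, set against B3LYP-D3(BJ)/def2-SVP, M06-2X/def2-TZVP//B3LYP-D3(BJ)/def2-SVP raises the barrier, counted from the separated molecules, by 5.4 kcal/mol; both barriers are in electronic energy in the gas phase. The third one I note too: set against B3LYP-D3(BJ)/def2-SVP, ωB97X-D/def2-TZVP//B3LYP-D3(BJ)/def2-SVP raises the barrier, counted from the separated molecules, by 7.1 kcal/mol; both barriers are in electronic energy in the gas phase.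

The medium comes last for the barrier. The barrier, counted from the separated molecules, rises by 1.2 kcal/mol on the way from the gas phase into a conductor-like polarizable continuum model of toluene, at B3LYP-D3(BJ)/def2-SVP, in electronic energy. I move on to acetonitrile: the barrier, counted from the separated molecules, rises by 2.1 kcal/mol on the way from the gas phase into a conductor-like polarizable continuum model of acetonitrile, at B3LYP-D3(BJ)/def2-SVP, in electronic energy. One shift remains: the barrier, counted from the separated molecules, rises by 1.8 kcal/mol on the way from the gas phase into the SMD (solvation model based on density) continuum model of acetonitrile, at B3LYP-D3(BJ)/def2-SVP, in electronic energy.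

So where does the step lead? The step has a reaction energy that comes to -31.1 kcal/mol between the separate, relaxed molecules of the two sides, in electronic energy at ωB97M-V/def2-TZVP//B3LYP-D3(BJ)/def2-SVP in the gas phase. The blind forecast of -22.0 kcal/mol for the reaction energy in electronic energy between the separate, relaxed molecules of the two sides at ωB97M-V/def2-TZVP//B3LYP-D3(BJ)/def2-SVP in the gas phase lies 9.1 kcal/mol over the calculated value. The path has a reaction energy that comes to -25.3 kcal/mol between the minima at the two ends of the path, in electronic energy at ωB97M-V/def2-TZVP//B3LYP-D3(BJ)/def2-SVP in the gas phase. The geometry's own method has a reaction energy that comes to -19.0 kcal/mol between the minima at the two ends of the path, in electronic energy at B3LYP-D3(BJ)/def2-SVP in the gas phase.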